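The forecaster had the drawn structures, the list of bonds that change, and the method; it had no energy and no geometry of the saddle point. The reactant is `[H]/N=[C:5]1/C[NH:2][C:3](C)=[CH:9]1`, a five-membered ring. C5 carries an exocyclic imine and is bonded to a methylene group and to C9. N2 sits between that methylene group and C3, and C3 carries a methyl group and is drawn with a double bond to C9. On the product side stand two molecules, the three-membered ring `[H]/N=[C:5]1/C[NH:2]1` and the alkyne `C[C:3]#[CH:9]`. Between the two pictures C5-C9 breaks and N2-C3 breaks, while N2-C5 forms. The reacting atoms N2, C3, C9 and C5 make up a ring of four atoms at the saddle point.

The forecaster reasoned that the products would be costly to make. It thought that a small ring with an exocyclic imine should be a poor trade for the five-membered ring. It reasoned that the two departing carbons would have to straighten out toward an alkyne, which the cyclic transition state should resist. The forecaster argued that N2 would give up its conjugation with the neighbouring double bond when N2-C3 stretches. In the forecaster's view the imine should make C5 somewhat open to attack by N2, but that help was expected to be too small to pay for the rest. The forecaster concluded that the products should lie well above the reactant, so the transition state should look like them. From that it expected N2-C3 to be largely severed and N2-C5 to be far on toward a bond.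

Now the calculation, geometry before energy. The saddle point shows N2-C5 at 1.56 Å and C5-C9 at 1.69 Å and N2-C3 at 2.12 Å at the transition state. A word on the bookkeeping for the bonds: the bond orders are of Wiberg's kind, in the IAO basis and the charges are IAO charges, at B3LYP-D3(BJ)/def2-SVP on the data set's geometries. On how far each bond to nitrogen has come: N2-C3 has made 74% of its change in bond order at the transition state, and N2-C5 has made 70% of its change in bond order. For the carbon-carbon bond of the old ring, C5-C9 has made 40% of its change in bond order. Set side by side, N2-C3 is further along than C5-C9 at the transition state, and N2-C5 is further along than C5-C9 at the transition state. The bond that goes to the alkyne appears as C3-C9 with a bond order of 2.15 at the transition state. As an overall figure, on average the three forming and breaking bonds stand at 61% of their change in bond order. The charges at the four reacting atoms give N2 with a charge of -0.44 e and C5 with a charge of 0.26 e. The two carbons of the leaving fragment show C9 with a charge of -0.21 e and C3 with a charge of 0.14 e.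

What does the step cost? On the convention for the energies: barriers are counted from the reactant as the data set optimised it on its own; unless something else is named they are given in electronic energy, in the gas phase, at B3LYP-D3/TZVP. Bond orders and charges are ours, at B3LYP-D3(BJ)/def2-SVP on the geometries of the RGD1 data set; the energies are that set's own, at B3LYP-D3/TZVP; the set assigned the saddle point to this reaction with a trained classifier, and it reports no path followed from it at a DFT level. The calculation gives a 125.3 kcal/mol barrier in electronic energy at B3LYP-D3/TZVP in the gas phase (above the reactant as the data set optimised it on its own). For the balance between the two sides it gives a reaction energy in electronic energy at B3LYP-D3/TZVP in the gas phase (between the molecules of the two sides, each as the data set optimised it on its own) that comes to 78.5 kcal/mol. For the back reaction, propyne adding to the small ring, it gives a 46.8 kcal/mol reverse barrier in electronic energy at B3LYP-D3/TZVP in the gas phase (above the separate products, each as the data set optimised it on its own).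

That leaves the four items, one by one. On the breaking bond to nitrogen: the blind forecast of 2.10 Å for N2-C3 at the transition state is 0.02 Å shorter than the calculated value and counts as a hit. On the new bond to nitrogen: the forecast of 1.85 Å for N2-C5 is 0.29 Å longer than the calculated value. On the position of the saddle point: the blind forecast that the transition state would be late holds: the saddle point is late. On the height of the climb: the blind forecast of 64.0 kcal/mol for the barrier in electronic energy at B3LYP-D3/TZVP in the gas phase (above the reactant as the data set optimised it on its own) lies 61.3 kcal/mol under the calculated value.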